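`CC(=O)N(C)c1ccc[n:4][c:8]1[N:9]=[N+:5]=[N-:2]>>CC(=O)N(C)c1ccc[n:4]2[c:8]1[n:9][n:5][n:2]2`

`C[Si](C)(C)Cc1ccc[n:4][c:8]1[N:9]=[N+:5]=[N-:2]>>C[Si](C)(C)Cc1ccc[n:4]2[c:8]1[n:9][n:5][n:2]2`

The pair shown is made of two reactions of a single class: each time, from left to right as drawn, an azide-tetrazole ring closure.

The single change between the two reactions is one group on the same ring carbon: the acetyl(methyl)amino member carries an acetyl(methyl)amino group there, and the (trimethylsilyl)methyl member carries a (trimethylsilyl)methyl group. The left-hand side of each reaction is a pyridine ring with the ring nitrogen N4 bonded to C8, and C8 bears an azide chain: N9 is bonded to C8, N5 to N9, and N2 stands at the end. N5 bears a positive formal charge and N2 a negative one. The right-hand side of each reaction is one bicyclic molecule with no formal charges. The bond it has that the left-hand side lacks is N4-N2, and no bond is gone. This new bond joins the end of the chain to the ring nitrogen, so N4, C8, N9, N5 and N2 close a ring. The new ring is five-membered, with four nitrogens and one carbon. It shares N4 and C8 with the pyridine ring. On both sides, the changed group stands next to C8 and two bonds from N4, the atom that gains the new bond.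

The same structures, those optimised at B3LYP-D3(BJ)/def2-SVP, are used at both levels; either member's reaction energy is a difference between the reactant and the product, each at its lowest located minimum: right-hand side less left-hand side; the reaction energies compared are electronic ones, for the gas phase; which member has the lower, that is the more negative, reaction energy is said only for differences above 1.0 kcal/mol.

At B3LYP-D3(BJ)/def2-SVP the reaction energy of the acetyl(methyl)amino member is 1.1 kcal/mol and that of the (trimethylsilyl)methyl member -0.9 kcal/mol; the difference comes to 2.0 kcal/mol, and the lower value belongs to the (trimethylsilyl)methyl member.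

The acetyl(methyl)amino member's reaction energy at B3LYP-D3(BJ)/def2-TZVP amounts to 1.5 kcal/mol, the (trimethylsilyl)methyl member's to -0.8 kcal/mol: the (trimethylsilyl)methyl member is lower in reaction energy by 2.3 kcal/mol.

The difference, the (trimethylsilyl)methyl member's reaction energy less the acetyl(methyl)amino member's, is itself a reaction energy: that of a formal exchange, the (trimethylsilyl)methyl member's reaction run forwards and the acetyl(methyl)amino member's run backwards.

The step from B3LYP-D3(BJ)/def2-SVP to B3LYP-D3(BJ)/def2-TZVP changes the reaction energy of the acetyl(methyl)amino member by +0.4 kcal/mol and that of the (trimethylsilyl)methyl member by +0.1 kcal/mol; the difference was -2.0 kcal/mol and becomes -2.3 kcal/mol: a change of 0.3 kcal/mol.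

In this class, where 447 pairs of 391 reactions are counted, this change of level shifts a reaction energy by 0.1 kcal/mol and the difference within a pair by 0.1 kcal/mol, median sizes; in eight pairs out of ten the difference changes by at most 0.3 kcal/mol; of 162 pairs with a lower member at B3LYP-D3(BJ)/def2-SVP, that member is still the lower at B3LYP-D3(BJ)/def2-TZVP in 153, the other one in none, and the call is too close in 9; this pair is one of the pairs counted for the class.

Looking ahead to the next pair of this class, the difference at B3LYP-D3(BJ)/def2-SVP serves as the estimate at B3LYP-D3(BJ)/def2-TZVP, to within 0.3 kcal/mol eight times out of ten; the lower member stays the lower in 153 of 162 pairs that can be ranked; here the difference is no steadier than a single reaction energy, whose median shift is 0.1 kcal/mol against 0.1 kcal/mol; the 0.3 kcal/mol reflects how the differences scatter, not how accurate either level is.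

This pair: a change of 0.3 kcal/mol in the difference, within the 0.3 kcal/mol that covers eight pairs in ten; at B3LYP-D3(BJ)/def2-SVP as at B3LYP-D3(BJ)/def2-TZVP, the lower reaction energy belongs to the (trimethylsilyl)methyl member.

How often such an estimate holds was counted on some computed cases of the class; for further cases it may hold less often.

The reaction energies are better taken from ωB97M-V/def2-TZVP, which on the same geometries gives -4.0 kcal/mol for the acetyl(methyl)amino member and -6.6 kcal/mol for the (trimethylsilyl)methyl member. In electronic energy the step for the acetyl(methyl)amino member is therefore downhill, not uphill.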